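What happens along the path of the step `C[C:9](=[O:3])/[C:2](F)=[C:5](/C)[CH3:1]>>C/[C:9]([OH:3])=[C:2](\F)[C:5](C)=[CH2:1]`, and how high is its barrier?

As drawn, the carbonyl carbon C9 carries a methyl group and the oxygen O3. C2, next to C9, carries the fluorine. C5, at the other end of the drawn double bond from C2, carries two methyl groups, and one of these is C1, which bears the migrating hydrogen H1. The two sides of the reaction fix the bonds that change. H1-O3 forms and H1-C1 breaks. C9-O3 drops to a single bond and C2-C9 rises to a double bond. C5-C2 drops to a single bond and C1-C5 rises to a double bond.

As drawn, from left to right, this step is a [1,5] sigmatropic shift of hydrogen from a methyl group, cis to the carbonyl group, to the oxygen of an enone or enal, giving a dienol.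

The forecaster reasoned that H1 would pass through a point roughly midway between C1 and O3. That position should make the transition state central. The forecaster thought that H1 would be handed over as H1-C1 stretched, so the two bonds should change together. It reasoned that the effects of the fluorine on C2 and the methyl groups on C5 and C9 would roughly cancel. It expected a thermally difficult transfer. The motion was expected to run as one continuous stage with a single saddle point.

Now the calculation. By bond order is meant the Wiberg bond order in the IAO basis, by charge the IAO charge. The setting, unless another is named: electronic energy, B3LYP-D3(BJ)/def2-SVP, the gas phase, with a barrier measured from the minimum at the reactant end of the path.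

Take H1 and its two partners, C1 and O3: once 6% of the stretch of the path in which the bonds change lies behind, the electronic energy at B3LYP-D3(BJ)/def2-SVP in the gas phase has come to 11.6 kcal/mol above the minimum at the reactant end of the path; H1-O3 measures 1.80 Å (bond order 0.05), H1-C1 measures 1.10 Å (0.88).

Where does the transition state lie? The transition state lies at 43% of the stretch of the path in which the bonds change.

How high is that saddle point? The calculation gives a barrier of 33.8 kcal/mol at ωB97M-V/def2-TZVP//B3LYP-D3(BJ)/def2-SVP in the gas phase, in electronic energy, above the minimum at the reactant end of the path. Beside it stands a barrier of 30.8 kcal/mol at B3LYP-D3(BJ)/def2-SVP in the gas phase, in electronic energy, above the minimum at the reactant end of the path. The blind forecast of 52.0 kcal/mol for the barrier in electronic energy above the minimum at the reactant end of the path at B3LYP-D3(BJ)/def2-SVP in the gas phase was 21.2 kcal/mol too high.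

How do H1-C1 and H1-O3 compare at the transition state? At the transition state, H1-C1 and H1-O3 are about equally far along. The blind forecast that the transition state would be central holds: at the transition state the two forming and breaking bonds stand, on average, at 55% of their change in bond order; under 40% counts as early and over 60% as late, so it is central; the per cent of the stretch measures something else, the place on the way.

Do the two bonds change together or one after the other? H1-O3 has made half of its change by 42% of the stretch of the path in which the bonds change, and H1-C1 has made half of its change by 41% of that stretch. The blind forecast that the two bonds would change together along the path is left without a verdict here.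

The forecast that the path would run in one stage holds: along the path the bonds change in one stage.

Beyond the transition state the bonds to watch are still H1-O3 and H1-C1: once 93% of the stretch of the path in which the bonds change lies behind, the electronic energy at B3LYP-D3(BJ)/def2-SVP in the gas phase has come to 19.8 kcal/mol above the minimum at the reactant end of the path; H1-O3 measures 0.98 Å (bond order 0.76), H1-C1 measures 1.89 Å (0.07).

At 93% of that stretch the path is not yet at its end: the energy there lies 4.7 kcal/mol above the minimum at the product end of the path. The step has a reaction energy of 15.1 kcal/mol at B3LYP-D3(BJ)/def2-SVP in the gas phase, in electronic energy, between the minima at the two ends of the path.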